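In `C=C[C:3]#[N+:6][O-:9].CO[C@@H](C)[CH:7]=[O:2]>>C=C[C:3]1=[N:6][O:9][C@H:7]([C@H](C)OC)[O:2]1`, the bonds to be made are C3-O2 and O9-C7. As drawn, from left to right, this step is a 1,3-dipolar cycloaddition of a nitrile oxide to a carbonyl group. The nitrile oxide carries a vinyl group on C3, which is triple-bonded to N6; N6 bears a formal positive charge and its neighbour O9 a formal negative charge. The aldehyde has C7 double-bonded to O2, with one hydrogen on C7 and, as its carbon substituent, a stereogenic carbon that bears a methoxy group and a methyl group. O2 joins C3 and O9 joins C7, and a ring of five atoms closes: C3, N6, O9, C7, O2. In the product, C3-N6 is a double bond, O2-C7 drops to a single bond, and N6 and O9 carry no formal charge. C7 holds hydrogen, O2, O9 and the side chain, and is drawn as a new stereocentre. The barriers told here are electronic energies, all at B3LYP-D3(BJ)/def2-SVP; a solvent model enters by single points alone, on the geometries optimised in the gas phase; barriers are heights above the separated molecules. From the gas phase to a conductor-like polarizable continuum model of acetonitrile this step's barrier goes from 7.8 kcal/mol to 10.9 kcal/mol; the shift with the change of medium is +3.1 kcal/mol. Taking the 72 counted steps of the class together, the median of the shifts is +2.8 kcal/mol, and +2.3 kcal/mol to +3.5 kcal/mol is the span of eight in ten; this step is one of the counted; it lies within that span. Where a further step of this class comes in, add 2.8 kcal/mol to the value in the gas phase, and the result estimates that step's barrier in the conductor-like model of acetonitrile; that estimate has a margin of 0.7 kcal/mol, the span's greatest distance from the median; that margin is on the change of medium alone. On the present step 7.8 kcal/mol plus 2.8 kcal/mol comes out at 10.6 kcal/mol; in the conductor-like model of acetonitrile the calculation finds 10.9 kcal/mol, so that 0.3 kcal/mol lies between the two, inside the margin; the barrier in the gas phase, left as it is, lies 3.1 kcal/mol from the value computed in the conductor-like model of acetonitrile.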